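`C[C:1](=[O:7])[C:4](c1cccnc1)=[C:3]=[O:6].CO[C:8]#[CH:5]`

I read the groups on the reacting atoms. C4 carries a pyridine ring and an acetyl group. That acetyl group holds C1 and O7, with a methyl group on C1. C3 is the central carbon of a ketene, and O6 is its oxygen. In the other partner, a methoxy group sits on C8, and C5 is the terminal carbon with its hydrogen. I write the step down: `C[C:1](=[O:7])[C:4](c1cccnc1)=[C:3]=[O:6].CO[C:8]#[CH:5]>>CO[c:8]1[o:7][c:1](C)[c:4](-c2cccnc2)[c:3](=[O:6])[cH:5]1`. I count two bonds that form, O7-C8 and C3-C5. Those are the links that join the partners. The step drawn here, read from left to right, is a [4+2] cycloaddition of an alpha-oxoketene with an alkyne to a 4H-pyran-4-one.

I turn to what one would expect from the structures. The forecaster reasoned that C3 was strongly electrophilic. It reasoned that the acetyl group and the pyridine ring would make the ketene partner electron poor. The methoxy group should push electron density onto C5. That push and that pull were expected to be strong. The forecaster expected C3-C5 to form well ahead of O7-C8. The closure at O7-C8 was expected to come on the descent behind the barrier. The forecaster concluded that the path should run in two stages through a single saddle. The forecaster inferred a barrier from the match of the partners and put a figure on it. The forecaster judged that the transition state should be central.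

I commit to the path now, from the reactant end. Unless something else is named, an energy here is an electronic energy at B3LYP-D3(BJ)/def2-SVP in the gas phase, and a barrier is counted from the complex of the two partners. Bond orders are Wiberg bond orders in the IAO basis and charges are IAO charges. I fix my eye on O7-C8 and C3-C5. 1% into the stretch of the path in which the bonds change, the electronic energy at B3LYP-D3(BJ)/def2-SVP in the gas phase stands at 11.8 kcal/mol above the complex of the two partners; O7-C8 is 2.70 Å long (bond order 0.01), C3-C5 is 2.46 Å long (0.11). Where does the transition state lie? The transition state comes at 17% of the stretch of the path in which the bonds change. How far have O7-C8 and C3-C5 come there? 17% into the stretch of the path in which the bonds change, the electronic energy at B3LYP-D3(BJ)/def2-SVP in the gas phase stands at 13.5 kcal/mol above the complex of the two partners; O7-C8 is 2.63 Å long (bond order 0.02), C3-C5 is 2.13 Å long (0.29). The calculation gives a barrier in electronic energy above the complex of the two partners at B3LYP-D3(BJ)/def2-SVP in the gas phase that comes to 13.5 kcal/mol. Beside it stands a barrier in electronic energy above the complex of the two partners at ωB97M-V/def2-TZVP//B3LYP-D3(BJ)/def2-SVP in the gas phase that comes to 17.9 kcal/mol. On the height of that climb, the blind forecast of 12.0 kcal/mol for the barrier in electronic energy above the complex of the two partners at B3LYP-D3(BJ)/def2-SVP in the gas phase was 1.5 kcal/mol too low, which counts as a hit. The blind forecast that the transition state would be central does not hold: judged by how far the bond changes have come, the transition state is early.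

Do the two bonds change together or one after the other? C3-C5 reaches half of its change at 32% of the stretch of the path in which the bonds change. O7-C8 reaches half of its change at 71% of that stretch. At the transition state, C3-C5 is further along than O7-C8. For the sequence, the blind forecast that C3-C5 would change before O7-C8 along the path holds: along the path C3-C5 changes before O7-C8. And the overall shape of the path? The forecast that the path would run in two stages does not hold: the path runs in one stage.

I move on to C3-C5 and O7-C8 at the close of the stretch. 100% into the stretch of the path in which the bonds change, the electronic energy at B3LYP-D3(BJ)/def2-SVP in the gas phase stands at 50.3 kcal/mol below the complex of the two partners; O7-C8 is 1.42 Å long (bond order 1.00), C3-C5 is 1.47 Å long (1.08). At 100% of that stretch the path is not yet at its end: the energy there lies 18.4 kcal/mol above the minimum at the product end of the path. The step carries a reaction energy of -68.7 kcal/mol in electronic energy between the minima at the two ends of the path at B3LYP-D3(BJ)/def2-SVP in the gas phase.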